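`O=c1o[cH:9][cH:7][cH:5][cH:3]1.COB(OC)[CH:6]=[CH2:2]`

Two bonds have to be made, C3-C6 and C9-C2, and none has to be broken, in `O=c1o[cH:9][cH:7][cH:5][cH:3]1.COB(OC)[CH:6]=[CH2:2]>>COB(OC)[C@H:6]1[C@@H:3]2C(=O)O[C@@H:9]([CH:7]=[CH:5]2)[CH2:2]1`. The step drawn here, read from left to right, is a Diels-Alder reaction of a 2-pyrone with an alkene. The pyrone `O=c1[cH:3][cH:5][cH:7][cH:9]o1` is a six-membered ring of five carbons and one oxygen: the carbonyl carbon, the ring oxygen, then C9, C7, C5 and C3. C9 is the ring carbon bonded to that oxygen, C3 the ring carbon bonded to the carbonyl carbon, and each carries one hydrogen. The alkene `[CH2:2]=[CH:6]B(OC)OC` has two carbons: C6 carries a hydrogen and a boron atom with two methoxy groups, and C2 is a methylene end. With its double bonds drawn at C3-C5 and C7-C9, the pyrone has each of these drop to a single bond, while C5-C7 rises to a double bond and C6-C2 drops to a single bond. The product `COB(OC)[C@@H:6]1[CH2:2][C@@H:9]2[CH:7]=[CH:5][C@H:3]1C(=O)O2` has a new six-membered carbocycle through C3, C5, C7, C9, C2 and C6, bridged across C3 and C9 by the ester group. C3 now bears C6 in addition to the carbonyl carbon, and C9 bears C2 in addition to the ring oxygen. Both barriers are electronic energies in the gas phase, counted from the separated molecules, on geometries from B3LYP-D3(BJ)/def2-SVP. The barrier of this step: 21.3 kcal/mol at B3LYP/def2-SVP; 10.0 kcal/mol at B3LYP-D3(BJ)/def2-SVP; the move, -11.3 kcal/mol. In its class, 180 steps computed alike, the same change comes to -12.4 kcal/mol in the median and to between -13.5 kcal/mol and -11.0 kcal/mol in eight of ten: this step lies inside that span. The barrier at B3LYP-D3(BJ)/def2-SVP of a next step computed alike is estimated by its barrier at B3LYP/def2-SVP with the class's median added, give or take 1.4 kcal/mol: in the class itself that held for eight of ten or more of the steps. This step's own barriers, 21.3 kcal/mol at B3LYP/def2-SVP and 10.0 kcal/mol at B3LYP-D3(BJ)/def2-SVP, differ by 11.3 kcal/mol; once the median is added the distance is 1.1 kcal/mol (the sum: 8.9 kcal/mol): within the allowance. This step is itself among the 180 steps counted.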